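I read the drawing. The step as drawn: `CCC[NH2+:8][C@@](OCC(F)(F)F)([C@H](CC(=O)Nc1cccc(C(=O)NC)c1)Sc1ccc2ccccc2c1)[O-:10].c1cc[nH:2][c:4](=[O:6])c1>>CCC[NH:8][C@@](OCC(F)(F)F)([C@H](CC(=O)Nc1cccc(C(=O)NC)c1)Sc1ccc2ccccc2c1)[OH:10].c1cc[n:2][c:4]([OH:6])c1`. N8 carries a propyl group, two hydrogens and a formal plus charge. O10 carries a formal minus charge. Both sit on one tetrahedral carbon. That carbon also bears a trifluoroethoxy group and a neighbouring carbon with a sulfur-linked naphthalene ring. In the pyridone, N2 carries H2 and sits next to C4, and C4 carries O6 as a carbonyl oxygen.

I list the changes. O10-H2 forms. H8-O6 forms. N8-H8 breaks. N2-H2 breaks. Two bonds form and two break. In the reactants H2 is on N2 and H8 is on N8; in the products the former H2 is on O10 and the former H8 is on O6.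

The step is a proton relay through 2-pyridone which converts a zwitterionic tetrahedral adduct into the neutral form.

I have two questions for the saddle point. Which oxygen has its new hydrogen at the shorter distance? Which nitrogen has its old hydrogen at the shorter distance?

I fix the reactant picture now. It has an N8-H8 separation of 1.05 Å at the path's start and N2-H2 measuring 1.04 Å at the path's start. On the oxygen side, H8-O6 at the saddle, 1.08 Å, is shorter than O10-H2, 1.32 Å. On the nitrogen side, N2-H2 at the transition state, 1.18 Å, is shorter than N8-H8, 1.48 Å.

Distances are one measure, and I want a second. The bond orders are Wiberg values, by GFN2-xTB. For the two oxygen contacts, the calculation finds O10-H2 with a bond order of 0.32 at the transition state and H8-O6 with a bond order of 0.63. For the two nitrogen contacts, the computed structure has N8-H8 with a bond order of 0.23 and N2-H2 with a bond order of 0.56.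

One more bond needs a look. In the product O6-C4 is drawn as a single bond, and in the pyridone it is drawn as a double bond. What does the saddle point have? It has O6-C4 with a bond order of 1.26 at the saddle point.

Two energy questions remain. How high is the climb, and where does the step finish? Behind both geometries and energies stands a neural network potential, OrbMol v2. Energies are gas-phase free energy (1 atm, 298 K, Grimme's treatment of low modes), measured from the minimum at the start of the path, save where noted; at the start of the path the molecules form a single complex. For the climb I get a 2.2 kcal/mol barrier. The step closes with a reaction energy of 0.9 kcal/mol, between the minima at either end, the products lying together as one complex. A single initial conformer lies behind the barrier. The potential was trained to match ωB97M-V/def2-TZVPD. The energy of the saddle point was lowered by three tenths of a kcal/mol, to match DFT on related steps.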